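`FC(F)(F)[C:5]([CH:9]=[C:7]=[O:1])=[O:8].CS[C:6]#[CH:4]>>CS[c:6]1[o:8][c:5](C(F)(F)F)[cH:9][c:7](=[O:1])[cH:4]1`

`FC(F)(F)[C:5]([CH:9]=[C:7]=[O:1])=[O:8].Cl[C:6]#[CH:4]>>FC(F)(F)[c:5]1[cH:9][c:7](=[O:1])[cH:4][c:6](Cl)[o:8]1`

One class holds both reactions shown: taken from left to right as drawn, either one is a [4+2] cycloaddition of an alpha-oxoketene with an alkyne to a 4H-pyran-4-one.

The alpha-oxoketene is the same left-hand partner in the methylthio member and the chloro member: C7 carries O1 and is doubly bonded to C9, and C9 is joined to the ketone carbon C5, which holds O8 and a trifluoromethyl group. The other left-hand partner is an alkyne, with C6 triply bonded to C4 and a hydrogen on C4. The right-hand side of each reaction is a single molecule with a six-membered ring that runs through O8, C5, C9, C7, C4 and C6. Two bonds are new on that side: O8-C6 and C7-C4. No link between two atoms is gone. O8-C5 drops to a single bond, C9-C7 drops to a single bond, C6-C4 drops to a double bond, and C5-C9 rises to a double bond. The one changed group is the substituent on C6: a methylthio group, attached through sulfur, in the methylthio member and a chlorine atom in the chloro member. On the left-hand side it sits directly on C6, an atom of the triple bond C6-C4. On the right-hand side it sits on the same atom, now a ring carbon bonded to O8.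

Neither the kind of energy nor the level changes: each number is an electronic reaction energy at B3LYP-D3(BJ)/def2-SVP; both reaction energies are defined alike: the difference between the separate, relaxed molecules of the two sides, with the left-hand side subtracted; lower means more negative or less positive, and a lower member is named only where the two differ by more than 1.0 kcal/mol; reactants and products keep their gas-phase structures, and the solvent model is applied to these in a single-point calculation.

Taken in the gas phase, the reaction energy is -63.7 kcal/mol in the methylthio member's case and -66.7 kcal/mol in the chloro member's; the two differ by 3.0 kcal/mol, with the chloro member the lower.

In a conductor-like polarizable continuum model of toluene the reaction energy of the methylthio member is -63.0 kcal/mol and that of the chloro member -66.0 kcal/mol: a difference of 3.0 kcal/mol, and the chloro member lies lower.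

Run the chloro member's reaction forwards and the methylthio member's backwards, on paper: the energy of that exchange is the chloro member's reaction energy less the methylthio member's.

The shifts from the gas phase to the conductor-like model of toluene are +0.7 kcal/mol (the methylthio member) and +0.7 kcal/mol (the chloro member): the difference stays at -3.0 kcal/mol, the same to the tenth.

For 333 pairs from 229 reactions of the class, the median shift of a reaction energy is 0.6 kcal/mol in size, the median change of a difference 0.2 kcal/mol; eight in ten differences change by 0.5 kcal/mol or less; 217 pairs can be ranked in the gas phase, and in the conductor-like model of toluene the ranking is unchanged in 207, reversed in none and lost, as too close, in 10; this pair is part of that count.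

In the case of one more pair from this class, no correction is applied: the difference in the gas phase is taken over in the conductor-like model of toluene, and eight times out of ten that misses by 0.5 kcal/mol or less; in 207 of the 217 ranked pairs the lower member stays the same; single reaction energies are shifted at least twice as much, 0.6 kcal/mol against 0.2 kcal/mol in the median; agreement between the two settings is counted; the accuracy of the continuum model is a separate matter.

In this pair the difference is the same to the tenth at both settings, within the rule's 0.5 kcal/mol; the chloro member stays the lower member, in the gas phase and in the conductor-like model of toluene.

How often such an estimate holds was counted on some computed cases of the class; for further cases it may hold less often.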